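The problem as it is set: the reaction is `[O:3]=[CH:1][NH:8][CH:9]1[CH2:2][CH2:6]1>>[H]/[N:8]=[CH:1]\[O:3][CH2:6][CH:9]=[CH2:2]`, a formamide with a cyclopropyl group on nitrogen that gives an open-chain allyl imidate as one molecule. How high is the barrier, and where between reactant and product does the transition state stand? The convention for the answer: unless something else is named, an energy here is an electronic energy at ωB97X-D3/def2-TZVP in the gas phase, and a barrier is counted from the reactant as the data set optimised it. The energies at ωB97X-D3/def2-TZVP are those of the data set of Grambow, Pattanaik and Green; the set checked that the motion of the imaginary mode fits the bonds that change and reports no path followed down from the saddle point; bond orders, charges and any energy named at B3LYP-D3(BJ)/def2-SVP are ours, on the data set's geometries.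

What has to be known before anything else? Which bonds change, and that can be read off the drawn structures. O3-C6 forms. C2-C6 breaks, which opens the three-membered ring, and N8-C9 breaks, which takes the nitrogen off the ring carbon. O3, C1, N8, C9, C2 and C6 are the reacting atoms, and at the transition state they form a ring of six atoms.

How high should the climb be? The forecaster reasoned that the amide's conjugation between nitrogen lone pair and carbonyl group would have to be given up while a strong nitrogen-carbon bond is stretched. It thought that the bent ring bond could serve as a donor toward oxygen, and that this would help, but that polarity is probably mistaken, since the amide oxygen would normally be the donor and the ring carbon the acceptor. The forecaster judged that a six-centre process using a ring bond where a double bond would normally act should still be demanding. The calculation gives a 92.5 kcal/mol barrier in electronic energy at ωB97X-D3/def2-TZVP in the gas phase (above the reactant as the data set optimised it). On that height, the blind forecast of 48.0 kcal/mol for the barrier in electronic energy at ωB97X-D3/def2-TZVP in the gas phase (above the reactant as the data set optimised it) came out 44.5 kcal/mol too low.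

What does the other side of the saddle point look like in energy? The calculation gives a reaction energy of 17.9 kcal/mol in electronic energy at ωB97X-D3/def2-TZVP in the gas phase (between the two sides as the data set optimised them). For the back reaction it gives a reverse barrier of 74.6 kcal/mol in electronic energy at ωB97X-D3/def2-TZVP in the gas phase (above the product as the data set optimised it).

How stretched are the bonds at the saddle point? The forecaster expected the nitrogen-carbon bond to be clearly stretched. It expected the new bond to oxygen to be somewhat longer still, since it thought oxygen a reluctant nucleophile toward carbon and pictured the ring bond as only partly broken. For reference, the calculation gives N8-C9 at 1.43 Å in the reactant as the data set optimised it and C2-C6 at 1.50 Å. The saddle point shows 2.16 Å for O3-C6 and 2.07 Å for C2-C6 and 2.05 Å for N8-C9 at the transition state. For the forming bond, the forecast of 2.10 Å for O3-C6 came out 0.06 Å too short, which counts as a hit. For the bond to nitrogen, the forecast of 2.00 Å for N8-C9 came out 0.05 Å too short, which counts as a hit.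

A length alone does not say how much of a bond is there, and a further measure has to be defined: the charges are IAO charges and the bond orders are of Wiberg's kind, in the IAO basis, at B3LYP-D3(BJ)/def2-SVP on the data set's geometries. On how far each has come: O3-C6 stands at 29% of its change in bond order at the transition state, C2-C6 stands at 56% of its change in bond order, and N8-C9 stands at 63% of its change in bond order. Comparing the new bond with each of the breaking ones: at the transition state, O3-C6 is less advanced than C2-C6, and at the transition state, O3-C6 is less advanced than N8-C9. What of the bonds that stay but change their order? The calculation gives C9-C2 with a bond order of 1.41 at the transition state, C1-N8 with a bond order of 1.40 and O3-C1 with a bond order of 1.50. Where does charge collect? On nitrogen the calculation gives -0.33 e on N8 in the reactant as the data set optimised it and -0.52 e on N8 at the transition state.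

That leaves the position of the transition state. The calculation finds that on average the three forming and breaking bonds stand at 49% of their change in bond order, and this is a central transition state.

The answer: a barrier of 92.5 kcal/mol in electronic energy at ωB97X-D3/def2-TZVP in the gas phase (above the reactant as the data set optimised it); a central transition state.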